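Question: for the rearrangement of `[H]/[O+]=[C-:3]\[O:9][CH2:5]C(O)C(O)O` into `OC(O)C(O)[CH2:5][C:3](O)=[O:9]`, follow the changing bonds along the reaction path and state where the transition state lies and how high the barrier is.

Answer. The bonds change within a ring of three atoms: C3, O9 and C5. In the reactant, C3 carries a formal negative charge and is attached to two oxygen atoms. One of them is the protonated, formally positive oxygen, drawn with a double bond to C3. The other is O9, which links C3 to the methylene carbon C5. Beyond C5 the chain continues through a carbon bearing a hydroxyl group to a terminal carbon bearing two hydroxyl groups, and this part of the molecule is drawn the same on both sides of the arrow. In the product, C5 is attached directly to C3, and C3 is the carbon of a carboxylic acid group whose carbonyl oxygen is O9. Reading the two drawings against each other gives the list of changes. The bond C5-C3 forms. The bond C5-O9 breaks. The bond C3-O9 rises to a double bond, and the drawn double bond from C3 to the protonated oxygen drops to a single bond. The methylene group thus moves from O9 to the neighbouring atom C3, and the three atoms close a triangle while it does so.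

Three questions are open. How are the two bonds to C5 placed at points along the path? Where on the path does the transition state lie? How high is the barrier?

Two conventions come before any number. For the bonds, by bond order is meant the Wiberg bond order in the IAO basis. For the energies, what follows is electronic energy at B3LYP-D3(BJ)/def2-SVP in the gas phase wherever nothing else is named, with each barrier counted from the minimum at the reactant end of the path.

The place to begin is near the reactant end of the stretch, and the things to look at are the distance from C5 to each of its two partners in the triangle. The calculation finds that at 4% of the stretch of the path in which the bonds change the electronic energy at B3LYP-D3(BJ)/def2-SVP in the gas phase is 18.6 kcal/mol above the minimum at the reactant end of the path, with C5-C3 at 2.20 Å (bond order 0.06), C5-O9 at 1.52 Å (0.82).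

The next place to look is the middle of the stretch, again with the eye on the same two distances and their bond orders. There the calculation finds that at 50% of that stretch the energy is 41.2 kcal/mol, with C5-C3 at 2.08 Å (bond order 0.34), C5-O9 at 1.96 Å (0.38).

How does each bond to C5 stand in its own change? According to the calculation, C5-O9 is half changed at 44% of the stretch of the path in which the bonds change, and C5-C3 is half changed at 59% of that stretch.

Where is the saddle point? The calculation places it as follows: the transition state lies at 51% of that stretch. In addition, judged by how far the bond changes have come, the transition state is central, and the path has a single stage.

How high is the climb? For the migration of the methylene group the calculation gives a barrier of 41.2 kcal/mol in electronic energy above the minimum at the reactant end of the path at B3LYP-D3(BJ)/def2-SVP in the gas phase. An energy evaluated on the same geometries with the second method gives a barrier of 42.0 kcal/mol in electronic energy above the minimum at the reactant end of the path at ωB97M-V/def2-TZVP//B3LYP-D3(BJ)/def2-SVP in the gas phase.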